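In the reaction `CC[C:5]#[N+:8][CH-:1][C:7](C)=[C:6](C)[CH3:9]>>CC/[CH:5]=[N:8]/[CH:1]=[C:7](/C)[C:6](C)=[CH2:9]`, the nitrile carbon C5 of the reactant carries an ethyl group and a triple bond to the positively charged N8, whose other neighbour is the negatively charged C1, a carbon bearing one hydrogen. C1 is attached to C7, which carries a methyl group and a double bond to C6. C6 carries two methyl groups, and the carbon of one of them, C9, holds the hydrogen H9 that moves in this step. The step drawn here, read from left to right, is a [1,6] shift of hydrogen from a methyl group, cis to the dipole on the far carbon of the vinyl group, to the nitrile carbon of a C-vinyl nitrile ylide, giving a 2-azatriene. H9-C9 breaks and H9-C5 forms. C9-C6 rises to a double bond, which makes C9 a methylene end. C6-C7 drops to a single bond, and C7-C1 rises to a double bond. The neutral product has C5 doubly bonded to N8 and bearing both H9 and the ethyl group. Counted from the reactant at its lowest located minimum: electronic energies, gas phase, geometries from B3LYP-D3(BJ)/def2-SVP throughout. This step's barrier is 12.2 kcal/mol at B3LYP-D3(BJ)/def2-SVP and 13.6 kcal/mol at B3LYP-D3(BJ)/def2-TZVP: it moves by +1.4 kcal/mol. The moves of 166 steps computed alike in its class have the median +1.4 kcal/mol; eight of ten of those steps lie between +1.1 kcal/mol and +1.7 kcal/mol: this step lies inside that span. What carries over to a next step computed alike is the barrier at B3LYP-D3(BJ)/def2-SVP plus the class's median, with an allowance of 0.3 kcal/mol, as an estimate of the barrier at B3LYP-D3(BJ)/def2-TZVP: no fewer than eight of ten counted steps lay within the allowance. Taken as it is, this step's barrier at B3LYP-D3(BJ)/def2-SVP misses the one at B3LYP-D3(BJ)/def2-TZVP by 1.4 kcal/mol; after the median is added the sum, 13.6 kcal/mol, stands 0.0 kcal/mol away, within the allowance. This step is itself among the 166 steps counted.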